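The ring of reacting atoms at the saddle point of the step `Fc1c(F)c(F)c([N:5]=[N+:9]=[N-:8])c(F)c1F.CO/[CH:2]=[CH:7]/C>>CO[C@H:2]1[N:8]=[N:9][N:5](c2c(F)c(F)c(F)c(F)c2F)[C@@H:7]1C` has five atoms: N5, N9 and N8 from the azide `[N-]=[N+]=Nc1c(F)c(F)c(F)c(F)c1F`, and C2 and C7 from the alkene `C/C=C/OC`. As drawn, from left to right, this step is a 1,3-dipolar cycloaddition of an azide to an alkene.

In the drawn structures, N5 carries the pentafluorophenyl ring and N8 is the terminal nitrogen of the azide. On the alkene, C2 carries the methoxy group and C7 the methyl group. Two bonds form, N5-C7 and N8-C2, and the product `CO[C@H:2]1[N:8]=[N:9][N:5](c2c(F)c(F)c(F)c(F)c2F)[C@@H:7]1C` holds them in a five-membered ring. C7-C2 drops to a single bond, and N5-N9 drops to a single bond as well. In the product, N8 and N9 are joined by a double bond.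

How high does this saddle point lie above the separated molecules, and what energy separates the two sides of the step? How far do those answers differ from one level of theory to another when the structures stay the same?

The saddle point and the minima on both sides were optimised at B3LYP-D3(BJ)/def2-SVP, and each other level below is a single point on those geometries. Unless something else is named, an energy here is an electronic energy at B3LYP-D3(BJ)/def2-SVP in the gas phase and a barrier is counted from the separated molecules. The calculation finds a 13.4 kcal/mol barrier at B3LYP-D3(BJ)/def2-SVP in the gas phase, in electronic energy, above the separated molecules for this saddle point. The two sides of the step are separated by a -27.0 kcal/mol reaction energy at B3LYP-D3(BJ)/def2-SVP in the gas phase, in electronic energy, between the separate, relaxed molecules of the two sides.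

Two further levels now stand on the same structures, and they are taken one after the other. What the calculations can show is the value that each level assigns; which level is right is a separate question, and they leave it open.

The next set of single points yields a 23.3 kcal/mol barrier at M06-2X/def2-TZVP//B3LYP-D3(BJ)/def2-SVP in the gas phase, in electronic energy, above the separated molecules for the saddle point. For the two sides, it yields a -26.7 kcal/mol reaction energy at M06-2X/def2-TZVP//B3LYP-D3(BJ)/def2-SVP in the gas phase, in electronic energy, between the separate, relaxed molecules of the two sides. With B3LYP-D3(BJ)/def2-SVP as the reference, M06-2X/def2-TZVP//B3LYP-D3(BJ)/def2-SVP gives a barrier, counted from the separated molecules, that is 9.9 kcal/mol higher, in electronic energy in the gas phase.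

The remaining set of single points assigns the saddle point a 22.3 kcal/mol barrier at ωB97X-D/def2-TZVP//B3LYP-D3(BJ)/def2-SVP in the gas phase, in electronic energy, above the separated molecules. The two sides receive a -28.1 kcal/mol reaction energy at ωB97X-D/def2-TZVP//B3LYP-D3(BJ)/def2-SVP in the gas phase, in electronic energy, between the separate, relaxed molecules of the two sides. With B3LYP-D3(BJ)/def2-SVP as the reference, ωB97X-D/def2-TZVP//B3LYP-D3(BJ)/def2-SVP gives a barrier, counted from the separated molecules, that is 8.9 kcal/mol higher, in electronic energy in the gas phase.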